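On and next to the reacting atoms of `[H]/N=[C:7](/ON)[C:8](=[O:1])[NH:6]N>>[O+:1]#[C-:8].[H]/N=[C:7](/ON)[NH:6]N` sit an imine nitrogen and an aminooxy group, both on C7, and an amino group on N6. This step has one reactant and two products. The steps of its class are taken from two public data sets and computed anew: those in which the same pattern of bonds between the same elements forms, breaks and changes in order. The reactant, `[H]/N=[C:7](/ON)[C:8](=[O:1])[NH:6]N`, is an open chain with no ring as drawn. C7 carries three substituents: the imine nitrogen through a double bond, the oxygen of the aminooxy group through a single bond, and C8. The imine nitrogen bears one hydrogen. C8 is a carbonyl carbon with no hydrogen on it: it holds O1 by a double bond and is joined by single bonds to C7 and to N6. O1 is bonded to C8 alone. N6 bears one hydrogen and the terminal amino group, and the carbonyl group stands between C7 and N6 in the chain. Two bonds break, C8-C7 and N6-C8, and both of them belong to C8. One bond forms, N6-C7. C8-O1 rises to a triple bond. The imine nitrogen, the aminooxy group and the amino group on N6 take part in no bond change as drawn. At the saddle point, three of the four labelled atoms, N6, C7 and C8, form a ring, and C8-O1 lies outside it. The products are carbon monoxide, `[C-:8]#[O+:1]`, drawn with a formal negative charge on C8 and a formal positive charge on O1, and `[H]/N=[C:7](\[NH:6]N)ON`, in which C7 bears N6 in place of C8. Electronic energies in the gas phase, barriers from the minimum at the reactant end of the path; both levels on geometries from B3LYP-D3(BJ)/def2-SVP. At B3LYP/def2-SVP this step's barrier is 90.8 kcal/mol, at B3LYP-D3(BJ)/def2-SVP 90.3 kcal/mol: a move by -0.5 kcal/mol. In its class, 58 steps computed alike, the same change comes to -0.6 kcal/mol in the median and to between -1.3 kcal/mol and -0.1 kcal/mol in eight of ten: this step lies inside that span. What to allow for on a next step of this class computed alike: 0.7 kcal/mol around the barrier at B3LYP/def2-SVP with the class's median added, as in eight of ten or more of these steps. For this step too the sum came within the allowance: 90.2 kcal/mol, 0.1 kcal/mol from its barrier at B3LYP-D3(BJ)/def2-SVP; without the median added the miss is 0.5 kcal/mol; this step is one of the 58 steps counted.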